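The step as drawn is `[CH:4](=[CH:6]\C(c1cnccc1)=O)/c1cnccc1.o1[cH:7][cH:1][cH:2][cH:9]1>>[CH:1]1=[CH:2][C@H:9]2O[C@@H:7]1[C@H:6]([C@@H:4]2c1cnccc1)C(=O)c1cnccc1`. On the alkene of the substrate, C6 bears a carbonyl group, whose carbon also carries a pyridine ring, and C4 bears a second pyridine ring; each of these two alkene carbons has one hydrogen. The furan has no substituent: C9 and C7 are the ring carbons bonded to the oxygen, and C2 and C1 are the ring carbons between them, with C9 joined to C2 and C7 joined to C1. The reaction is a Diels-Alder reaction. Reading the two sides against each other, C4-C9 forms and C6-C7 forms. C6-C4, C9-C2 and C1-C7 each drop to a single bond, and C2-C1 rises to a double bond. In the product the oxygen bridges C9 and C7, and C6 and C4 are ring members that bear their original groups. A neural network potential named OrbMol v2 provided both energies and geometries. The potential was built to copy ωB97M-V/def2-TZVPD. A small network taught on related steps at the potential's target DFT level corrected geometries and energies alike.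

The two alkene carbons carry different groups, whereas C9 and C7 carry the same atoms. Which of the two new bonds is the shorter at the saddle point? C4-C9 in the transition state, 1.98 Å, is shorter than C6-C7, 2.24 Å. For comparison, the computation finds C4-C9 at 1.56 Å at the path's product end, beside C6-C7 at 1.57 Å at the path's end.

Here, GFN2-xTB provided charges and Wiberg bond orders. How far have the bonds of the saddle point changed? The two new bonds show a bond order of 0.45 for C4-C9 in the transition structure and a bond order of 0.30 for C6-C7. The alkene bond of the substrate has a bond order of 1.35 for C6-C4. The three carbon-carbon bonds of the furan ring show a bond order of 1.27 for C9-C2, a bond order of 1.56 for C2-C1 and a bond order of 1.32 for C1-C7.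

Which of the two molecules gives up charge? The furan has given up electron density at the transition state, and the substrate has taken up electron density at the transition state.

Two questions on the energy remain: how large is the barrier, and where does the step end? Turning to energies, the scale is gas-phase electronic energy, from the separate molecules. The calculation arrives at a barrier of 17.5 kcal/mol. For the step as a whole, it gives a -11.0 kcal/mol reaction energy between the separated, relaxed molecules of both sides. The path started from one initial conformer. The carbonyl group on the alkene lies under the diene (endo), and the other approach is not told here.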